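The forecaster pictured `C[CH:2]([CH3:5])[S@@:6](C)=[N:1]C(=O)c1ccc(C#N)cc1>>C[CH:2]=[CH2:5].C[S:6][NH:1]C(=O)c1ccc(C#N)cc1` as a single motion in which N1 would reach back and pluck H5 from C5. The step drawn here, read from left to right, is a syn elimination of a sulfilimine over five centres, the nitrogen taking the beta hydrogen, giving an alkene and a sulfenamide. What can be read from the drawing alone? S6 carries C2, a methyl group and N1. N1 bears a carbonyl group, and that carbonyl is joined to a benzene ring with a cyano group para to it. C2 carries a methyl group and the methyl end C5, which supplies H5. On the way to the products, H5-N1 forms, H5-C5 and C2-S6 break, S6-N1 drops to a single bond, and C5-C2 rises to a double bond.

A drawing gives no height and no distance, so what has to be known? The height of the barrier, the reach of the two bonds to H5 at the transition state, and the character of that transition state. The forecaster reasoned that the acyl group and its cyano group should draw density off N1 and slow the transfer of H5. It reasoned also that the same groups should make the sulfenamide a good leaving group. The forecaster judged that C2 should support the partial positive character developing there. It expected a sulfilimine to eliminate more eagerly than its oxygen analogue, and it expected a barrier somewhat below that of the analogue. For the geometry, the forecaster expected H5 to lie roughly midway between C5 and N1. The forecaster argued that N1 should be the stronger base and that C2-S6 should already be well stretched, and it concluded that H5 should have passed the midpoint slightly. It concluded too that the transition state should be central.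

Now to the numbers, beginning with the bond that H5 leaves. The path opens with H5-C5 at 1.10 Å at the reactant end of the path, and the optimised saddle point has H5-C5 at 1.28 Å at the transition state. The forecast of 1.40 Å for H5-C5 was 0.12 Å too long.

What of the bond that H5 is heading for? The saddle point holds H5-N1 at 1.43 Å, on the way to H5-N1 at 1.02 Å at the product end of the path. The blind forecast of 1.30 Å for H5-N1 at the transition state was 0.13 Å too short.

And the bond to sulfur? Here C2-S6 at 1.85 Å at the reactant end of the path gives way to C2-S6 at 2.49 Å at the transition state.

Distances between different pairs of atoms are awkward to compare, so how far has each bond come on a common scale? By bond order is meant the Wiberg bond order in the IAO basis, by charge the IAO charge, at B3LYP-D3(BJ)/def2-SVP. The saddle point carries a bond order of 0.34 for H5-N1 at the transition state and a bond order of 0.55 for H5-C5. The bond order of C2-S6 at the transition state, 0.40, is smaller than that of H5-C5, 0.55. The pair of carbons that ends up in propene shows a bond order of 1.33 for C5-C2 at the transition state. In the calculation, H5-N1 has covered 39% of the way to its product bond order, while H5-C5 has covered 42% of the way to its product bond order. At the transition state, H5-C5 and H5-N1 are about equally far along, and along the path H5-C5 and H5-N1 change together. C2-S6 has covered 56% of the way to its product bond order at the transition state, and at the transition state, C2-S6 is further along than H5-N1. On average the three forming and breaking bonds stand at 46% of their change in bond order at the transition state, and the path runs in one stage. As for the look of the saddle point, the blind forecast that the transition state would be central holds: this is a central transition state.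

One atom still deserves a question: what happens at the sulfur that parts from C2? The path begins with S6 with a charge of 0.86 e at the reactant end of the path and reaches S6 with a charge of 0.49 e at the transition state.

Energies come last, and each needs its convention. For these, unless something else is named, barriers are counted from the reactant at its lowest located minimum and given in free energy (low modes after Grimme, 1 M), in the gas phase, at ωB97M-V/def2-TZVP//B3LYP-D3(BJ)/def2-SVP. What do the two sides of the step give when set against each other? Between them stands a reaction energy of -7.1 kcal/mol at ωB97M-V/def2-TZVP//B3LYP-D3(BJ)/def2-SVP in the gas phase, in free energy (low modes after Grimme, 1 M), between the separate, relaxed molecules of the two sides. Does a continuum around the molecules move the saddle point? The barrier, counted from the reactant at its lowest located minimum, rises by 1.8 kcal/mol on the way from the gas phase into the SMD (solvation model based on density) continuum model of acetonitrile, at B3LYP-D3(BJ)/def2-SVP, in electronic energy. With the other medium, the barrier, counted from the reactant at its lowest located minimum, moves by 0.8 kcal/mol on the way from the gas phase into the SMD (solvation model based on density) continuum model of toluene, at B3LYP-D3(BJ)/def2-SVP, in electronic energy: the two values count as about the same.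

That leaves the height itself, and a sceptic puts that question to more than one functional. With the saddle point and the minima on both sides kept as optimised at B3LYP-D3(BJ)/def2-SVP, the barrier in free energy (low modes after Grimme, 1 M) above the reactant at its lowest located minimum in the gas phase comes to 20.4 kcal/mol at B3LYP-D3(BJ)/def2-SVP, 27.8 kcal/mol at M06-2X/6-311+G(d,p), 23.1 kcal/mol at PBE0-D3(BJ)/def2-SVP, 25.7 kcal/mol at ωB97X-D/def2-SVP and 32.5 kcal/mol at ωB97M-V/def2-TZVP. The blind forecast of 27.0 kcal/mol for the barrier in free energy (low modes after Grimme, 1 M) above the reactant at its lowest located minimum at ωB97M-V/def2-TZVP//B3LYP-D3(BJ)/def2-SVP in the gas phase was 5.5 kcal/mol too low.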